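`[H]/[N:5]=[C:6](\OC=O)[CH3:3]`

Three atoms make up the ring in which the bonds change at the saddle point: the methyl carbon C3, the carbon C6 and the nitrogen N5. The step is `[H]/[N:5]=[C:6](\OC=O)[CH3:3]>>O=C[O+]=[C-:6][NH:5][CH3:3]`.

What do the drawn structures say about it? In the reactant `[H]/[N:5]=[C:6](/[CH3:3])OC=O`, C6 carries the methyl group, the formyloxy oxygen and a double bond to N5, and N5 carries one hydrogen. In the product `[CH3:3][NH:5][C-:6]=[O+]C=O`, the methyl group stands on the nitrogen. C3-C6 breaks and C3-N5 forms. The methyl group therefore moves from one atom to its neighbour, and the three atoms involved close the ring of the saddle point.

What is left at C6? In the product as drawn, C6 holds only two neighbours, N5 and the oxygen, and it bears a formal negative charge, while the oxygen bears a formal positive charge. The bond C6-N5, drawn double in the reactant, drops to a single bond in the product, and the bond from C6 to the oxygen rises from single to double. The nitrogen keeps its hydrogen throughout.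

Where were the structures found? The saddle point and the minima on both sides of it were optimised at B3LYP-D3(BJ)/def2-SVP in the gas phase. Each of the other levels is a single point on those structures. A convention is needed ahead of the energies: what follows is electronic energy at B3LYP-D3(BJ)/def2-SVP in the gas phase wherever nothing else is named, with each barrier counted from the minimum at the reactant end of the path.

How high is the barrier at the geometry's own level? For the methyl shift the calculation gives a barrier of 93.4 kcal/mol in electronic energy above the minimum at the reactant end of the path at B3LYP-D3(BJ)/def2-SVP in the gas phase.

What does the same functional give when the dispersion term is left out? The calculation then gives a barrier of 93.2 kcal/mol in electronic energy above the minimum at the reactant end of the path at B3LYP/def2-SVP//B3LYP-D3(BJ)/def2-SVP in the gas phase.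

What do the two other functionals with the other basis set give? For one of them the calculation gives a barrier of 90.6 kcal/mol in electronic energy above the minimum at the reactant end of the path at M06-2X/def2-TZVP//B3LYP-D3(BJ)/def2-SVP in the gas phase. For the other it gives a barrier of 90.1 kcal/mol in electronic energy above the minimum at the reactant end of the path at ωB97M-V/def2-TZVP//B3LYP-D3(BJ)/def2-SVP in the gas phase.

Where does the product minimum lie relative to the reactant minimum? At the geometry's own level the calculation gives a reaction energy of 35.2 kcal/mol in electronic energy between the minima at the two ends of the path at B3LYP-D3(BJ)/def2-SVP in the gas phase. With the dispersion term left out it gives a reaction energy of 34.0 kcal/mol in electronic energy between the minima at the two ends of the path at B3LYP/def2-SVP//B3LYP-D3(BJ)/def2-SVP in the gas phase. The two remaining levels give a reaction energy of 34.7 kcal/mol in electronic energy between the minima at the two ends of the path at M06-2X/def2-TZVP//B3LYP-D3(BJ)/def2-SVP in the gas phase and a reaction energy of 34.5 kcal/mol in electronic energy between the minima at the two ends of the path at ωB97M-V/def2-TZVP//B3LYP-D3(BJ)/def2-SVP in the gas phase.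

How much does the barrier move from level to level? As for the dispersion term, the calculation finds that at B3LYP-D3(BJ)/def2-SVP, in electronic energy, the D3(BJ) dispersion term moves the barrier, counted from the minimum at the reactant end of the path, by 0.2 kcal/mol, which counts as about the same. As for the change of functional and basis set, going from B3LYP-D3(BJ)/def2-SVP to M06-2X/def2-TZVP//B3LYP-D3(BJ)/def2-SVP, in electronic energy in the gas phase, lowers the barrier, counted from the minimum at the reactant end of the path, by 2.7 kcal/mol. For the remaining level, going from B3LYP-D3(BJ)/def2-SVP to ωB97M-V/def2-TZVP//B3LYP-D3(BJ)/def2-SVP, in electronic energy in the gas phase, lowers the barrier, counted from the minimum at the reactant end of the path, by 3.2 kcal/mol.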